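Start with what the drawing shows. The reactant `C=C(/[CH:4]=[CH:7]\O)[NH:3]C` is an open chain. N3 is a secondary amine nitrogen carrying a methyl group and one hydrogen, and it sits on a carbon that also bears a terminal methylene group. That same carbon is joined to C4, C4 is double-bonded to C7, and C7 carries the hydroxyl group. In the product `C=C1[CH-:4][C@@H:7](O)[N@@H+:3]1C` the chain has become a ring of four atoms as drawn, with a formal positive charge on the nitrogen and a formal negative charge on the carbon next to the methylene-bearing carbon. The new bond is N3-C7. The double bond C7-C4 drops to a single bond. Nothing breaks.

From the structures alone, the forecaster reasoned that C7 should be a poor place for a nitrogen lone pair to attack, since it carries an oxygen. It reasoned that the lone pair of the nitrogen would have to be pulled out of its conjugation with the chain, and that this should cost energy. The forecaster argued that closing so small a ring should add to the cost. It thought that separating charge with no surrounding medium to help should put the product well above the reactant. The forecaster concluded that the barrier should be high and that the transition state should come late. The forecaster expected a path in a single continuous stage, because only one bond forms and the rest of the electronic change would be tied to it.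

Now walk along the computed path. Two conventions come in here: barriers are counted from the minimum at the reactant end of the path; unless something else is named they are given in electronic energy, in the gas phase, at B3LYP-D3(BJ)/def2-SVP, and the charges are IAO charges and the bond orders are of Wiberg's kind, in the IAO basis.

The thing to watch is the gap between the nitrogen and the hydroxyl-bearing carbon. Near the middle of the walk, 52% into the stretch of the path in which the bonds change, the electronic energy at B3LYP-D3(BJ)/def2-SVP in the gas phase stands at 63.3 kcal/mol above the minimum at the reactant end of the path; N3-C7 is 2.04 Å long (bond order 0.37). As for the top of the hill, the transition state comes at 62% of the stretch of the path in which the bonds change. The climb comes out as a barrier of 64.2 kcal/mol in electronic energy above the minimum at the reactant end of the path at B3LYP-D3(BJ)/def2-SVP in the gas phase. A second functional on the same geometry gives a barrier of 61.8 kcal/mol in electronic energy above the minimum at the reactant end of the path at ωB97M-V/def2-TZVP//B3LYP-D3(BJ)/def2-SVP in the gas phase. On the height of the hill, the blind forecast of 50.0 kcal/mol for the barrier in electronic energy above the minimum at the reactant end of the path at B3LYP-D3(BJ)/def2-SVP in the gas phase came out 14.2 kcal/mol too low.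

Where along the bond making does the top sit? The blind forecast that the transition state would be late does not hold: judged by how far the bond changes have come, the transition state is central.

What remains is the far side of the hill, and the thing to look at there is again the nitrogen and the hydroxyl-bearing carbon, along with the energy that the molecule holds. At the product end, 99% into the stretch of the path in which the bonds change, the electronic energy at B3LYP-D3(BJ)/def2-SVP in the gas phase stands at 57.4 kcal/mol above the minimum at the reactant end of the path; N3-C7 is 1.66 Å long (bond order 0.76). As for the way the changes are spread over the path, the blind forecast that the path would run in one stage holds: along the path the bonds change in one stage.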